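Take a look at this reaction with me: `C(C)(c1c(C)cc(c(c1)S(n1cc(C)nc1)(=O)=O)OC[C:3]#[CH:6])C.c1cc(C[N:4]=[N+:7]=[N-:1])ccc1F>>c1c(c(C)cc(c1S(n1cc(C)nc1)(=O)=O)OC[c:3]1[cH:6][n:1][n:7][n:4]1Cc1ccc(F)cc1)C(C)C`. The forecaster's first thought was that the aryl sulfonyl imidazole part would lie far from the reacting atoms and should have little electronic influence. The forecaster was shown the structures, the changing bonds, the method and the questions, but no number. As drawn, the step is a cycloaddition of an azide to a terminal alkyne that gives the 1,5-triazole.

You can read the atoms off the labels. C6 is the terminal alkyne carbon and C3 is the internal one, bonded to the methylene next to the ether oxygen. N1 is the terminal azide nitrogen and N4 is the one bonded to the fluorobenzyl carbon. In the product, C6-N1 and C3-N4 are new bonds.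

So how high should you place the barrier? The forecaster reasoned that the step should behave like a simple alkyl azide adding to a propargyl ether. It reasoned that the azide would have to bend and the alkyne would have to distort before much bonding could develop. It thought that some contact between the fluorobenzyl ring and the large arene or imidazole would be lost in the reactive arrangement, which would raise the barrier a little. The forecaster expected a small penalty as well from the benzyl group sitting next to the propargylic chain.

And what about the lengths of the forming bonds? The forecaster reasoned that contact between the substituted nitrogen and the substituted carbon would hold C3-N4 back. The open terminal carbon should let C6-N1 form more readily, and the forecaster concluded that it would be the shorter bond at the transition state.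

Now you can turn to the calculation. The origin of the energies and coordinates is OrbMol v2 (a neural network potential). The potential imitates ωB97M-V/def2-TZVPD. A small network trained on related steps at the potential's target DFT level corrected geometries and energies alike. The zero is the complex of the two partners, in gas-phase electronic energy.

How high is the climb? The calculation finds a 22.5 kcal/mol barrier. The blind guess of 24.0 kcal/mol for the barrier ended up 1.5 kcal/mol too high. For the step as a whole, you get an energy change of -69.8 kcal/mol between the path's two minima. The start is one located arrangement of the partners, in one conformer, which need not be the lowest.

What do the bonds look like at the transition state? GFN2-xTB supplied the Wiberg bond orders and the charges. The saddle point has C6-N1 with a bond order of 0.30 in the transition structure and C3-N4 with a bond order of 0.25. The alkyne bond and the two azide bonds show C6-C3 with a bond order of 2.58, N4-N7 with a bond order of 1.48 and N7-N1 with a bond order of 2.06.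

For scale, look at the product side, with C6-N1 of length 1.36 Å at the path's end and C3-N4 at 1.36 Å at the product end. Now take the saddle point bond by bond. Its geometry has C6-N1 of length 2.11 Å in the transition structure. The forecast of 2.06 Å for C6-N1 proved 0.05 Å too short. And the bond to N4? The computed structure has C3-N4 of length 2.14 Å in the transition state. The forecast of 2.22 Å for C3-N4 turned out 0.08 Å too long.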